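A: What exactly changes in `CC(=O)OC[C:4](=[CH2:2])[CH2:9][O:5][C:6](C)=[S:7]>>CC(=O)OC[C:4]([CH2:2][S:7][C:6](C)=[O:5])=[CH2:9]`, and how high is the climb?

B: Start with the ring of six reacting atoms, S7, C6, O5, C9, C4 and C2, and walk round it. S7 is double-bonded to C6, C6 is singly bonded to O5, O5 to C9 and C9 to C4, and C4 is double-bonded to C2. The open link between C2 and S7 completes the loop. Two groups sit on this ring: a methyl group on C6, and on C4 a methylene arm that bears an acetate ester.

As drawn, from left to right, this step is a concerted [3,3] rearrangement of an O-allylic thiono compound to the S-allylic thiolo compound.

Reading the two structures against each other, S7-C2 forms and O5-C9 breaks. As drawn, C6-O5 rises to a double bond and S7-C6 drops to a single bond. On the other side of the ring, C9-C4 rises to a double bond and C4-C2 drops to a single bond.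

That leaves several open questions. How long are the two key bonds at the saddle point, how far has each come, and where does the saddle point lie between the two ends? By bond order is meant the Wiberg bond order in the IAO basis, by charge the IAO charge, at B3LYP-D3(BJ)/def2-SVP.

The optimised transition state has S7-C2 at 2.60 Å and O5-C9 at 1.89 Å at the transition state. The two ends of the path show an O5-C9 distance of 1.44 Å at the reactant end of the path and an S7-C2 distance of 1.84 Å at the product end of the path. In terms of progress, O5-C9 stands at 51% of its change in bond order at the transition state, and S7-C2 stands at 29% of its change in bond order. O5-C9 is further along than S7-C2 at the transition state. Averaged over the pair, the two forming and breaking bonds have made 40% of their change in bond order on average at the transition state. This is a central transition state. Along the path the bonds change in one stage.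

What about the remaining bonds of the ring? Around C6 the calculation has C6-O5 with a bond order of 1.42 at the transition state and S7-C6 with a bond order of 1.43. Around C4 it has C9-C4 with a bond order of 1.32 and C4-C2 with a bond order of 1.55.

And what happens to the charge on O5 as its bond to C9 stretches? The two ends of that comparison are -0.30 e on O5 at the reactant end of the path and -0.40 e on O5 at the transition state.

Now the energy. What follows is enthalpy at PBE0-D3(BJ)/def2-SVP on geometries from B3LYP-D3(BJ)/def2-SVP in the gas phase wherever nothing else is named, with each barrier counted from the reactant at its lowest located minimum. The transition state computed for this step is a chair. To pass the saddle point, the calculation gives a barrier in enthalpy above the reactant at its lowest located minimum at PBE0-D3(BJ)/def2-SVP//B3LYP-D3(BJ)/def2-SVP in the gas phase that comes to 30.2 kcal/mol. Where does the step end? The computed answer is a -17.3 kcal/mol reaction energy in enthalpy between the reactant and the product, each at its lowest located minimum at PBE0-D3(BJ)/def2-SVP//B3LYP-D3(BJ)/def2-SVP in the gas phase.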